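`C/[CH:5]=[N+:1]1/CCC(=O)[N-:8]1.C[CH:6]=[O:2]`

Let us begin with what the drawing gives you, group by group. One partner is built on a five-membered ring with two neighbouring nitrogen atoms, two methylene groups and a carbonyl group. C5 lies outside that ring: it carries a methyl group and one hydrogen, and a double bond ties it to N1, the ring nitrogen with the formal positive charge. N8, the ring nitrogen with the formal negative charge, stands next to the carbonyl carbon of the ring. In the other partner, C6 carries a methyl group and one hydrogen, and a double bond ties it to O2. Here is the reaction as drawn: `C/[CH:5]=[N+:1]1/CCC(=O)[N-:8]1.C[CH:6]=[O:2]>>C[C@@H:5]1[N:1]2CCC(=O)[N:8]2[O:2][C@H:6]1C`. As drawn, from left to right, this step is a 1,3-dipolar cycloaddition of an azomethine imine to a carbonyl group. This way round is one of two ways in which these two partners could add; calculation alone does not settle which way such partners take in an experiment.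

Now read across the arrow. C5-C6 forms and N8-O2 forms, so you count two new bonds. C5-N1 drops to a single bond, and C6-O2 drops to a single bond. The product carries no formal charges, and it holds a second five-membered ring fused to the old one. This path runs through an endo transition state, in which the methyl group on C6 points to the side of N1, the dipole's middle atom.

You will want two conventions in hand. Note that energies are given in electronic energy at B3LYP-D3(BJ)/def2-SVP in the gas phase and a barrier is counted from the complex of the two partners, unless something else is named. Also, charges are IAO charges and bond orders are Wiberg bond orders in the IAO basis.

Put your eye on two atom pairs, C5 with C6 and N8 with O2. 1% into the stretch of the path in which the bonds change, the electronic energy at B3LYP-D3(BJ)/def2-SVP in the gas phase stands at 14.5 kcal/mol above the complex of the two partners; C5-C6 is 2.57 Å long (bond order 0.07), N8-O2 is 2.53 Å long (0.04).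

Where does the transition state lie? 54% of the stretch of the path in which the bonds change lies before the transition state. How high does the path stand there? The calculation gives a barrier that comes to 34.0 kcal/mol above the complex of the two partners, in electronic energy at B3LYP-D3(BJ)/def2-SVP in the gas phase. Beside it stands a barrier that comes to 35.5 kcal/mol above the complex of the two partners, in electronic energy at ωB97M-V/def2-TZVP//B3LYP-D3(BJ)/def2-SVP in the gas phase.

And how far have the forming bonds come at that point? At the transition state the two forming bonds stand, on average, at 58% of their change in bond order; under 40% counts as early and over 60% as late, so it is central; the per cent of the stretch measures something else, the place on the way. Which of them has come further? C5-C6 is further along than N8-O2 at the transition state. Do they change together or one after the other? Along the path N8-O2 lags behind C5-C6. The path runs in one stage. Where does each bond reach the middle of its change? C5-C6 is half changed at 39% of the stretch of the path in which the bonds change, and N8-O2 is half changed at 62% of that stretch.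

Return to C5-C6 and N8-O2. 76% into the stretch of the path in which the bonds change, the electronic energy at B3LYP-D3(BJ)/def2-SVP in the gas phase stands at 33.1 kcal/mol above the complex of the two partners; C5-C6 is 1.61 Å long (bond order 0.88), N8-O2 is 1.79 Å long (0.60).

The point at 76% of that stretch is not the path's end: its energy stands 5.0 kcal/mol above the minimum at the product end of the path. The step has a reaction energy that comes to 28.1 kcal/mol between the minima at the two ends of the path, in electronic energy at B3LYP-D3(BJ)/def2-SVP in the gas phase. B3LYP-D3(BJ)/def2-SVP puts this step's reaction energy too high: on the same geometries ωB97M-V/def2-TZVP gives +20.6 kcal/mol.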